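The bonds to be made in `C[c:2]1[n:4][n:6][cH:1][n:11][n:3]1.c1csc([C:9]#[CH:10])c1>>C[C@:2]12[N:4]=[N:6][C@H:1]([N:11]=[N:3]1)[CH:10]=[C:9]2c1cccs1` are C2-C9 and C1-C10, and no bond is drawn as breaking outright. The step drawn here, read from left to right, is a Diels-Alder reaction of an azine with an alkyne. The azine `C[c:2]1[n:4][n:6][cH:1][n:11][n:3]1` is a tetrazine, a six-membered ring of four nitrogens and two carbons, running C2, N4, N6, C1, N11, N3. C2 and C1 face each other across the ring, with two nitrogens between them on each side. C2 bears a methyl group and C1 a hydrogen. The alkyne `[CH:10]#[C:9]c1cccs1` is an ethynylthiophene: C9 bears the thiophene ring, joined through the ring carbon next to sulfur, and C10 is the terminal carbon with its hydrogen. C9-C10 drops to a double bond. C2-N3, C2-N4, N11-C1 and N6-C1 each drop to a single bond, while N3-N11 and N4-N6 each rise to a double bond. New in `C[C@:2]12[N:3]=[N:11][C@H:1]([CH:10]=[C:9]1c1cccs1)[N:6]=[N:4]2` is a bicyclic cage: bridgeheads C2 and C1 are linked by three two-atom bridges, each a double bond. C2 now carries the methyl group as a four-bonded bridgehead, and C1 carries its hydrogen. Measured from the separated molecules, the two barriers share one level, B3LYP-D3(BJ)/def2-SVP in the gas phase, which also gave geometries and harmonic frequencies; in this class two molecules meet at the saddle point. Zero-point energy is what a molecule's vibrations keep at absolute zero; a barrier takes in its change from starting point to saddle point. This step shows 12.0 kcal/mol as electronic barrier and 12.9 kcal/mol with zero-point energy, hence a correction of +0.9 kcal/mol. Counted over 182 of the class's steps, the correction has a median of +1.1 kcal/mol; the middle four fifths reach from +0.8 kcal/mol to +1.5 kcal/mol; the step told here lies inside that range. Once 1.1 kcal/mol was added, the electronic barrier came within the margin, 0.4 kcal/mol, of the barrier with zero-point energy in at least four of five counted steps; estimate a further step likewise. For this step the sum is 13.1 kcal/mol, the computed barrier 12.9 kcal/mol: a gap of 0.2 kcal/mol, inside the margin. On the same geometries the more reliable ωB97M-V/def2-TZVP gives this step an electronic barrier of 19.0 kcal/mol.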